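Bonds to make in `Clc1cccc([N:4]=[N+:3]=[N-:1])c1.CO/[CH:8]=[CH:2]/C>>CO[C@H:8]1[N:4](c2cccc(Cl)c2)[N:3]=[N:1][C@@H:2]1C`: N4-C8 and N1-C2. Two bonds form, and the drawing shows no bond that breaks outright. N4-N3 drops to a single bond, and so does C8-C2. N1-N3 is drawn double on both sides, so the drawing alone says nothing about it.

As drawn, from left to right, this step is a 1,3-dipolar cycloaddition of an azide to an alkene.

Partner A is `[N-:1]=[N+:3]=[N:4]c1cccc(Cl)c1`, which bears N1, N3 and N4, and partner B is `C/[CH:2]=[CH:8]/OC`, which bears C2 and C8. In partner A, N3 carries the formal plus and N1 the formal minus, while the product is drawn with neither. N4 bears the aryl ring, with the chlorine meta to N4, and N1 is the bare end of the chain. In partner B, C8 bears the methoxy group and C2 the methyl group, drawn trans across C8-C2. The pairing is fixed by the drawing: substituted N4 goes to the methoxy carbon C8, bare N1 to the methyl carbon C2. The product ring has five atoms: N4, N3, N1, C2 and C8. Both ring carbons are stereocentres in the drawing.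

Notation for later: by bond order is meant the Wiberg bond order in the IAO basis, by charge the IAO charge, at B3LYP-D3(BJ)/def2-SVP.

Open questions. How long are the new bonds at the saddle point? Does one run ahead of the other, and is there a pause along the way? Where does the saddle point lie between the two ends? Which partner gives electrons? How high is the climb, and where does the step finish?

The optimised saddle point has a single imaginary frequency of 303i cm-1 and N4-C8 at 2.30 Å and N1-C2 at 2.06 Å at the transition state. In the finished ring the calculation has N4-C8 at 1.46 Å at the product end of the path and N1-C2 at 1.48 Å.

Now the bond orders of the new bonds, N4-C8 with a bond order of 0.23 at the transition state and N1-C2 with a bond order of 0.41. The bonds already present stand at N4-N3 with a bond order of 1.38, C8-C2 with a bond order of 1.44 and N1-N3 with a bond order of 2.02. As progress, N4-C8 stands at 24% of its change in bond order, while N1-C2 stands at 42% of its change in bond order. Along the path N4-C8 lags behind N1-C2. As for a pause, along the path the bonds change in one stage. On position, the two forming bonds have made 33% of their change in bond order on average at the transition state. This is an early transition state.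

Next, the direction of electron flow. Two frontier pairings are open, and the gap from the HOMO of partner B to the LUMO of partner A at B3LYP-D3(BJ)/def2-SVP, 4.6 eV, is smaller than the gap from the HOMO of partner A to the LUMO of partner B at B3LYP-D3(BJ)/def2-SVP, 7.7 eV. As for the charge itself, partner B has given up 0.23 e of charge at the transition state.

Convention for the energies: energies are given in free energy (harmonic, 1 M) at ωB97M-V/def2-TZVP//B3LYP-D3(BJ)/def2-SVP in the gas phase and a barrier is counted from the separated molecules, unless something else is named.

The climb comes out as a barrier that comes to 29.7 kcal/mol above the separated molecules, in free energy (harmonic, 1 M) at ωB97M-V/def2-TZVP//B3LYP-D3(BJ)/def2-SVP in the gas phase. In the calculation the step finishes with a reaction energy that comes to -18.8 kcal/mol between the separate, relaxed molecules of the two sides, in free energy (harmonic, 1 M) at ωB97M-V/def2-TZVP//B3LYP-D3(BJ)/def2-SVP in the gas phase.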